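Start with the groups you can read off the two molecules. On one side you have methyl azide, `C[N:2]=[N+:9]=[N-:1]`: N2 carries a methyl group, N9 in the middle has a formal positive charge, and N1 at the end has a formal negative charge and carries no substituent. Its partner is an alkyne, `CC(=O)OC[C:3]#[C:7]C`. What sits on the triple bond? C7 carries a methyl group, and C3 carries a methylene group, whose oxygen is the alcohol oxygen of an acetate ester. Here is the whole step: `C[N:2]=[N+:9]=[N-:1].CC(=O)OC[C:3]#[C:7]C>>CC(=O)OC[c:3]1[n:1][n:9][n:2](C)[c:7]1C`. As drawn, from left to right, this step is a 1,3-dipolar cycloaddition of an azide to an alkyne. What do you find on the product side? One molecule, `CC(=O)OC[c:3]1[n:1][n:9][n:2](C)[c:7]1C`, a triazole, with a ring of five atoms: C3, N1, N9, N2 and C7. Which bonds are new? N2-C7 forms, and N1-C3 forms. The methyl groups on N2 and C7 now stand on neighbouring ring atoms, and the methylene group with its ester stands on C3, bonded to N1. And which bonds are gone? None of the bonds between labelled atoms breaks. C7-C3 is a triple bond in the alkyne and a ring bond in the triazole, while N2-N9 and N9-N1 make up the azide chain in methyl azide and are ring bonds in the triazole. By reaction energy is meant the difference between the separate, relaxed molecules of the two sides; the two levels differ in how the energy is computed, not in the structures: the geometries are those of B3LYP-D3(BJ)/def2-SVP; electronic energies in the gas phase are used throughout. This step's reaction energy is -71.0 kcal/mol at B3LYP/def2-SVP and -78.3 kcal/mol at B3LYP-D3(BJ)/def2-SVP; the shift is -7.3 kcal/mol. Within the class, over 427 counted steps, the shift has its median at -6.7 kcal/mol; -8.2 kcal/mol to -5.3 kcal/mol holds eight of ten; this step is among those counted and lies inside that span. On a further step of the class, the class's rule gives that step's reaction energy at B3LYP-D3(BJ)/def2-SVP as the one at B3LYP/def2-SVP less 6.7 kcal/mol, usually to within 1.5 kcal/mol, that span's farthest reach from its median; what the margin covers is the shift's spread among the counted steps, not the error of either level. Applied to this step, the rule turns -71.0 kcal/mol into -77.7 kcal/mol (less 6.7 kcal/mol), against -78.3 kcal/mol at B3LYP-D3(BJ)/def2-SVP, a gap of 0.6 kcal/mol, inside the margin.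

How often such an estimate holds was counted on some computed cases of the class; for further cases it may hold less often.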